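The bonds that have to break or change their order carry atom labels in the reaction as drawn: `FC(F)[C:1]1=[C:9](c2ccccc2)[O:5][C:2](=[O:8])[C:4]1=[O:6]>>[O+:8]#[C-:2].FC(F)[C:1]([C:9](c1ccccc1)=[O:5])=[C:4]=[O:6]`. The step drawn here, read from left to right, is a loss of carbon monoxide from a furan-2,3-dione to an alpha-oxoketene.

The reactant is built on a five-membered ring, whose atoms run C1, C9, O5, C2, C4 and back to C1. Four of the ring atoms are carbon, and O5 is the one oxygen. C1 and C9 share the carbon-carbon double bond of the ring. C1 bears the difluoromethyl group, a carbon with two fluorine atoms and one hydrogen, and C9 bears the phenyl group. O5 links C9 to C2. C2 and C4 are neighbouring carbonyl carbons: C2 carries O8 and C4 carries O6, each through a double bond.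

Two bonds break, O5-C2 and C2-C4, and both end at C2. The ring opens at these two bonds, and C2 is lost from the organic skeleton along with O8. C2-O8 rises to a triple bond, and this pair of atoms is the carbon monoxide, drawn with a negative formal charge on C2 and a positive one on O8. These are the only formal charges in the reaction.

The other product is an open chain. O5-C9 rises to a double bond, so O5 is now a carbonyl oxygen on C9, which keeps its phenyl group. C1-C9 drops to a single bond. C4-C1 rises to a double bond, so C1 now bears the difluoromethyl group, the benzoyl carbon C9 and a double bond to C4. C4 stands between C1 and O6 with a double bond on each side, and C4-O6 is drawn double in both the reactant and the product.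

Both barriers count from the reactant at its lowest located minimum, at B3LYP-D3(BJ)/def2-SVP, with geometries and harmonic frequencies of that level, as an ideal gas at 298.15 K and 1 atm; in this class one molecule passes through the saddle point. From electronic to Gibbs free energy a barrier adds three changes: zero-point energy, thermal enthalpy, and entropy times minus the temperature. In electronic energy 34.2 kcal/mol, in free energy 30.1 kcal/mol: this reaction's correction comes to -4.1 kcal/mol. One molecule keeps its translation and nearly all its rotation: the entropy term alone comes to -1.9 kcal/mol. 313 reactions of the class are counted: their median correction is -4.0 kcal/mol, and four of five run from -4.5 kcal/mol to -3.2 kcal/mol; here it lies inside that range. Taking 4.0 kcal/mol off the electronic barrier of each of these reactions gave the one in free energy to within 0.8 kcal/mol in at least four cases in five: the margin to keep. For this reaction the median correction gives 30.2 kcal/mol, the computed barrier 30.1 kcal/mol: a gap of 0.1 kcal/mol, inside the margin.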